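`C[C:9]1=[C:6](C=O)[CH2:5][N:2]=[N:7][CH2:1]1>>C[C:9]([C:6](C=O)=[CH2:5])=[CH2:1].[N:2]#[N:7]`

`C[C:9]1=[C:6](F)[CH2:5][N:2]=[N:7][CH2:1]1>>C[C:9]([C:6](F)=[CH2:5])=[CH2:1].[N:2]#[N:7]`

The pair shown is made of two reactions of a single class: from left to right as drawn, a retro-Diels-Alder loss of dinitrogen from a 3,6-dihydropyridazine to a diene each time.

What stays the same in both reactions is the starting frame: the formyl member and the fluoro member each have on the left-hand side one six-membered ring with two neighbouring nitrogen atoms and a methyl group. On the right-hand side of each stand two molecules, an open-chain diene and dinitrogen. C5-N2 breaks, and C1-N7 breaks. C5-C6 rises to a double bond, and C9-C1 rises to a double bond. C6-C9 drops to a single bond, and N7-N2 rises to a triple bond. The one group that is changed sits on C6: a formyl group in the formyl member, a fluoro group in the fluoro member. On the left-hand side C6 is a ring carbon, and on the right-hand side it is an inner carbon of the diene. On both sides the group stands directly on C6, an atom whose bonds change, and C6 is bonded to C5 and to C9.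

A reaction energy is, for both members, the difference between the separate, relaxed molecules of the two sides, left-hand side subtracted from right-hand side; neither the kind of energy nor the level changes: each number is an electronic reaction energy at B3LYP-D3(BJ)/def2-SVP; the same structures, those optimised in the gas phase, are used in both media; lower means further towards the negative; at 1.0 kcal/mol or less apart, two reaction energies are too close to call.

The formyl member has a reaction energy of -27.7 kcal/mol in the gas phase, the fluoro member one of -33.4 kcal/mol: a difference of 5.7 kcal/mol, and the fluoro member lies lower.

In a conductor-like polarizable continuum model of acetonitrile, -23.0 kcal/mol is computed as the reaction energy of the formyl member, -30.0 kcal/mol as that of the fluoro member, so that the fluoro member lies 7.0 kcal/mol lower.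

The difference, the fluoro member's reaction energy less the formyl member's, is itself a reaction energy: that of a formal exchange, the fluoro member's reaction run forwards and the formyl member's run backwards.

As the medium changes, the formyl member's reaction energy shifts by +4.7 kcal/mol, the fluoro member's by +3.4 kcal/mol: the difference goes from -5.7 kcal/mol to -7.0 kcal/mol, a change of 1.3 kcal/mol.

For 315 pairs from 253 reactions of the class, this change of medium shifts a reaction energy by 3.2 kcal/mol and the difference within a pair by 0.4 kcal/mol, median sizes; in eight pairs out of ten the difference changes by at most 0.8 kcal/mol; ranking is possible in the gas phase for 240 pairs: in the conductor-like model of acetonitrile the ranking comes out the same in 221, opposite in 1, too close to call in 18; this pair was itself counted.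

Given a further pair from this class, estimate the difference in the conductor-like model of acetonitrile by the one in the gas phase; eight times out of ten the two lie within 0.8 kcal/mol; the ranking is kept in 221 of 240 ranked pairs; one reaction energy alone shifts by 3.2 kcal/mol in the median, at least double the 0.4 kcal/mol of a difference; whether the continuum model is right in itself, these counts do not say.

Carried over unchanged, this pair's difference would be off by 1.3 kcal/mol, outside the 0.8 kcal/mol allowed; and the fluoro member keeps the lower reaction energy from the gas phase to the conductor-like model of acetonitrile.

How often such an estimate holds was counted on some computed cases of the class; for further cases it may hold less often.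

With the geometries unchanged, a better level, ωB97M-V/def2-TZVP, gives gas-phase reaction energies of -33.4 kcal/mol for the formyl member and -38.9 kcal/mol for the fluoro member.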